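The forecaster thought of the four-membered ring at once. The step as drawn is `O=[C:7]1[CH:2]=[CH:3][C@@:4]1(F)c1ccoc1>>O=[C:7]=[CH:2]/[CH:3]=[C:4](/F)c1ccoc1`. The step drawn here, read from left to right, is an electrocyclic ring opening of a cyclobutenone to a vinylketene. The reactant carries its carbonyl oxygen on C7, and C4 bears fluorine and the furyl group. C2 and C3 share the ring's double bond, and C7-C4 joins the carbonyl carbon to the quaternary carbon. In the step the C7-C4 bond breaks. C7-C2 rises to a double bond, C3-C4 rises to a double bond, and C2-C3 drops to a single bond. The product `O=[C:7]=[CH:2]/[CH:3]=[C:4](/F)c1ccoc1` keeps the furyl group and the fluorine on C4, and its chain ends in the ketene carbon C7 with its oxygen.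

The forecaster reasoned that the four-membered ring and the gain of ketene conjugation would drive the opening. It reasoned that fluorine would rotate outward and that the furyl group would rotate inward. An outward fluorine should be the favourable arrangement, because its filled orbitals should interact with the developing carbon-carbon antibonding orbital. The forecaster argued that an inward position would force a repulsive contact on such a group. The inward furyl group should cost some energy through a contact that the forecaster mistakenly placed at C2 and its hydrogen, whereas an inward group turns towards C7 as the ring opens. The forecaster thought that the same group would also be a competent conjugating partner for a delocalized transition state. The forecaster concluded that the barrier should come out below that of the parent ring opening. The forecaster pictured a transition state with a considerably stretched breaking bond and a partly reorganized pi system. It expected a stretch of C7-C4 that would be neither very early nor very late. The forecaster concluded that the transition state would be central.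

For the energies that follow, the level is ωB97M-V/def2-TZVP//B3LYP-D3(BJ)/def2-SVP in the gas phase and the energies are given in free energy (harmonic, 1 M), unless something else is named; a barrier is counted from the minimum at the reactant end of the path. How high is the climb from the ring to the ketene? With the saddle point and the minima on both sides kept as optimised at B3LYP-D3(BJ)/def2-SVP, the barrier in free energy (harmonic, 1 M) above the minimum at the reactant end of the path in the gas phase comes to 20.6 kcal/mol at B3LYP-D3(BJ)/def2-SVP, 20.8 kcal/mol at B3LYP-D3(BJ)/6-31G(d), 25.8 kcal/mol at ωB97X-D/6-311+G(d,p), 26.1 kcal/mol at ωB97X-D/def2-SVP and 25.2 kcal/mol at ωB97M-V/def2-TZVP. The blind forecast of 24.0 kcal/mol for the barrier in free energy (harmonic, 1 M) above the minimum at the reactant end of the path at ωB97M-V/def2-TZVP//B3LYP-D3(BJ)/def2-SVP in the gas phase was 1.2 kcal/mol too low, which counts as a hit. Turning to the medium, going from the gas phase to the SMD (solvation model based on density) continuum model of acetonitrile at B3LYP-D3(BJ)/def2-SVP, in electronic energy, raises the barrier, counted from the minimum at the reactant end of the path, by 1.7 kcal/mol. For the second solvent, going from the gas phase to the SMD (solvation model based on density) continuum model of toluene at B3LYP-D3(BJ)/def2-SVP, in electronic energy, raises the barrier, counted from the minimum at the reactant end of the path, by 1.2 kcal/mol. For the whole step, the calculation returns a -5.3 kcal/mol reaction energy in free energy (harmonic, 1 M) between the minima at the two ends of the path at ωB97M-V/def2-TZVP//B3LYP-D3(BJ)/def2-SVP in the gas phase.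

Is there any intermediate on the way? The path has a single stage. The saddle point carries a single imaginary frequency of 585i cm-1. How far apart are the two carbons at the top of the path? Along the breaking bond the optimised structures show C7-C4 at 1.59 Å at the reactant end of the path and C7-C4 at 2.11 Å at the transition state. The forecast of 2.15 Å for C7-C4 was 0.04 Å too long, which counts as a hit.

For the bonding, the charges are IAO charges and the bond orders are of Wiberg's kind, in the IAO basis, at B3LYP-D3(BJ)/def2-SVP. How is the charge shared out between the two ends of that bond? The calculation pairs C7 with a charge of 0.36 e at the reactant end of the path with C7 with a charge of 0.38 e at the transition state. The other carbon of the breaking bond shows C4 with a charge of 0.26 e at the reactant end of the path and C4 with a charge of 0.22 e at the transition state.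

What remains of the four-membered ring at the saddle point? The saddle point holds C7-C4 with a bond order of 0.38 and C2-C3 with a bond order of 1.47. Beside them stand C7-C2 with a bond order of 1.30 and C3-C4 with a bond order of 1.26. C7-C4 has made 59% of its change in bond order. As for where the saddle point stands on the path, the blind forecast that the transition state would be central holds: the transition state is central.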